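`[CH:7]#[N+:4][S-:9].C[C:8](c1cccnc1)=[CH2:5]>>C[C@:8]1(c2cccnc2)[CH:7]=[N:4][S:9][CH2:5]1`

`C[C:7]#[N+:4][S-:9].C[C:8](c1cccnc1)=[CH2:5]>>C[C:7]1=[N:4][S:9][CH2:5][C@@:8]1(C)c1cccnc1`

Read from left to right, both reactions drawn here are of one class: each is a 1,3-dipolar cycloaddition of a nitrile sulfide to an alkene.

Lay the two drawings side by side and one thing differs: the hydrogen member carries a hydrogen on C7 of the nitrile sulfide, and the methyl member carries a methyl group in that spot. The nitrile sulfide is a chain of C7, N4 and S9, drawn with a triple bond between C7 and N4, a positive charge on N4 and a negative charge on S9. The alkene is the same molecule in both members: C8 carries a methyl group and a pyridine ring, joined through a ring carbon that is not next to the ring nitrogen, and C8 is double bonded to the methylene carbon C5.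

Two bonds form: C7-C8 joins the carbon end of the nitrile sulfide to the substituted alkene carbon, and S9-C5 joins its sulfur end to the methylene carbon. No bond is drawn as breaking. C8-C5 drops to a single bond, and C7-N4 is drawn double in the product. The group that varies sits directly on C7, a reacting atom that gains a bond. Each product is a neutral five-membered ring of C7, N4, S9, C5 and C8, with the sulfur and the nitrogen bonded to each other. C8 is now a ring stereocentre holding the methyl group and the pyridine ring.

Each structure is the one optimised at B3LYP-D3(BJ)/def2-SVP, whatever the level of its energy; for either member a barrier is the height above the separated molecules; all barriers here are electronic energies in the gas phase; two barriers that lie 1.0 kcal/mol or less apart count as too close to call.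

At B3LYP/def2-SVP one finds a barrier of 13.2 kcal/mol for the hydrogen member and of 15.2 kcal/mol for the methyl member; the gap is 2.0 kcal/mol, and the lower barrier is the hydrogen member's.

At B3LYP-D3(BJ)/def2-SVP the barrier is 4.6 kcal/mol for the hydrogen member and 4.1 kcal/mol for the methyl member; with 0.5 kcal/mol between the two, the barriers are too close to call.

The barriers move by -8.6 kcal/mol for the hydrogen member and by -11.1 kcal/mol for the methyl member between B3LYP/def2-SVP and B3LYP-D3(BJ)/def2-SVP: the gap (the methyl member's barrier less the hydrogen member's) goes from +2.0 kcal/mol to -0.5 kcal/mol and so moves by 2.5 kcal/mol.

For the 522 pairs counted in this class, which 364 reactions make up, a gap moves by 0.6 kcal/mol in the median where a barrier moves by 9.3 kcal/mol (sizes alone), and by 1.8 kcal/mol or less in eight pairs of ten; the order that is called at B3LYP/def2-SVP, in 317 pairs, stands at B3LYP-D3(BJ)/def2-SVP in 227, is turned round in 8 and is too close to call in 82; this pair is among those counted.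

When a further pair of the class is taken up, the gap at B3LYP/def2-SVP carries over to B3LYP-D3(BJ)/def2-SVP as it is, within 1.8 kcal/mol in eight cases of ten; a single barrier is another matter: its median move, 9.3 kcal/mol, is at least twice the gap's, 0.6 kcal/mol; these numbers are on the change of level alone, not on how true either level is.

For this pair the gap's move is 2.5 kcal/mol: beyond the 1.8 kcal/mol that covers eight cases of ten; the hydrogen member has the lower barrier at B3LYP/def2-SVP; at B3LYP-D3(BJ)/def2-SVP the two are too close to call.

How often such an estimate holds was counted on some computed cases of the class; for further cases it may hold less often.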